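Three bonds change as drawn in `[H]/N=C(/O)[CH2:5][CH:4](C=O)[NH2:6]`: C4-H4 breaks, C4-C5 breaks, and C5-H4 forms. What does that amount to on the drawn structure? C4 carries the amino nitrogen N6, the aldehyde group, the hydrogen H4 and the methylene carbon C5. H4 leaves C4 and ends on its neighbour C5 while the link between these two carbons is cut, so the molecule falls into two parts: `O=C[C-:4]=[NH2+:6]`, in which C4 bears a formal negative charge and N6 a formal positive one, and `[H]/N=C(/O)[CH3:5]`, in which C5 has become a methyl carbon. As drawn, C4-N6 rises to a double bond. At the saddle point the reacting atoms C4, C5 and H4 form a ring of three atoms.

What has to be fixed before any height can be quoted for this step? The convention, and with it the level at which the geometries were found: barriers are counted from the minimum at the reactant end of the path; unless something else is named they are given in electronic energy, in the gas phase, at B3LYP-D3(BJ)/def2-SVP.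

How high is the saddle point at the geometry's own level? The calculation gives a barrier of 61.5 kcal/mol in electronic energy above the minimum at the reactant end of the path at B3LYP-D3(BJ)/def2-SVP in the gas phase. And where does the path end? The two fragments lie at a 41.2 kcal/mol reaction energy in electronic energy between the minima at the two ends of the path at B3LYP-D3(BJ)/def2-SVP in the gas phase.

A sceptic then asks how much of this number belongs to the step and how much to the level. The saddle point and the minima on both sides are kept as they were optimised, and nothing is optimised anew. The nearest name in the series comes next. For it the calculation gives a barrier of 61.5 kcal/mol in electronic energy above the minimum at the reactant end of the path at B3LYP/def2-SVP//B3LYP-D3(BJ)/def2-SVP in the gas phase, and going from B3LYP-D3(BJ)/def2-SVP to B3LYP/def2-SVP//B3LYP-D3(BJ)/def2-SVP, in electronic energy in the gas phase, moves the barrier, counted from the minimum at the reactant end of the path, by 0.0 kcal/mol, which counts as about the same. For the end of the path this level yields a 39.2 kcal/mol reaction energy in electronic energy between the minima at the two ends of the path at B3LYP/def2-SVP//B3LYP-D3(BJ)/def2-SVP in the gas phase.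

What does the remaining level say of the same saddle point? Here the calculation gives a barrier of 69.7 kcal/mol in electronic energy above the minimum at the reactant end of the path at M06-2X/def2-TZVP//B3LYP-D3(BJ)/def2-SVP in the gas phase. The fragments are then placed at a 45.4 kcal/mol reaction energy in electronic energy between the minima at the two ends of the path at M06-2X/def2-TZVP//B3LYP-D3(BJ)/def2-SVP in the gas phase. Set against the geometry's own level, going from B3LYP-D3(BJ)/def2-SVP to M06-2X/def2-TZVP//B3LYP-D3(BJ)/def2-SVP, in electronic energy in the gas phase, raises the barrier, counted from the minimum at the reactant end of the path, by 8.2 kcal/mol.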